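We begin with what the forecaster could see: the two structures, the bonds that change, the level, the medium and what was asked. It could see no number of the calculation, neither an energy nor a length nor a charge. On the board goes the one thing it had: `c1ccc([C:6]2=[CH:2][CH:7]=[CH:1]C2)cc1.FC[CH:5]=[O:4]>>FC[C@@H:5]1[C@@:6]2(c3ccccc3)C[C@H:1]([CH:7]=[CH:2]2)[O:4]1`.

As drawn, from left to right, this step is a hetero-Diels-Alder reaction of a diene with a heterodienophile.

Partner A is `[CH:7]1=[CH:1]C[C:6](c2ccccc2)=[CH:2]1`, which bears C1, C2, C6 and C7, and partner B is `[O:4]=[CH:5]CF`, which bears O4 and C5. We read the changes off the drawing. C6 carries the phenyl group and, like C1, stands at an end of the diene, while C5 and O4 are the two atoms of the carbonyl group. Two bonds form, C6-C5 and C1-O4. C2-C7 rises to a double bond, C6-C2 and C7-C1 drop to single bonds, and C5-O4 drops to a single bond.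

Now the forecaster's line of thought, taken slowly. The forecaster reasoned that a carbonyl group would be a poor partner with no acid to activate it. It reasoned that the fluoromethyl group would help somewhat. The forecaster thought that the phenyl group on C6 would raise the donor level of partner A. It argued that the ring shape of partner A would help as well. The forecaster concluded that these effects would balance out at one figure for the barrier.

For the lengths, the forecaster reasoned that the phenyl group on C6 would stretch C6-C5 a little. The forecaster thought that C1-O4 would be more ionic in character and would stay the longer of the pair. It reasoned that both distances would lie between van der Waals contact and final bond lengths. The forecaster assumed that the step would be only moderately exothermic. The forecaster concluded that the transition state would be central.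

Now we turn to the calculation and walk along its path. Along the path the bonds change in one stage, and along the path C6-C5 and C1-O4 change together.

Take the new bond at C6. The optimised saddle point has C6-C5 at 2.03 Å at the transition state. The forecast of 2.05 Å for C6-C5 is 0.02 Å longer than the calculated value and counts as a hit.

The new bond at oxygen is next, and the same structure has C1-O4 at 1.94 Å. The forecast of 2.20 Å for C1-O4 is 0.26 Å longer than the calculated value. The guess that C1-O4 would stay the longer of the pair does not hold: it is the shorter at this saddle point.

For scale, we write beside these C6-C5 at 1.59 Å at the product end of the path and C1-O4 at 1.46 Å.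

How far have the bonds come at the saddle point? We fix the terms: the bond orders are of Wiberg's kind, in the IAO basis and the charges are IAO charges, at B3LYP-D3(BJ)/def2-SVP. The two new bonds stand at a C6-C5 bond order of 0.48 at the transition state and a C1-O4 bond order of 0.41. The ring of partner A has a C2-C7 bond order of 1.52, a C6-C2 bond order of 1.27 and a C7-C1 bond order of 1.34. The carbonyl bond of partner B shows a C5-O4 bond order of 1.36. Put as progress, C6-C5 has made 51% of its change in bond order, and C1-O4 has made 45% of its change in bond order. The two forming bonds have made 48% of their change in bond order on average, and the structure has a synchronicity of 0.94 at the transition state. The blind forecast that the transition state would be central holds: this is a central transition state.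

What about electrons at this point? In the calculation, partner A has given up 0.25 e of charge at the transition state, and partner B has taken up 0.25 e of charge at the transition state. The frontier orbitals go on the board with the HOMO of partner A at -5.5 eV at B3LYP-D3(BJ)/def2-SVP and the LUMO of partner B at -1.3 eV at B3LYP-D3(BJ)/def2-SVP, and beside them the HOMO of partner B at -7.5 eV at B3LYP-D3(BJ)/def2-SVP and the LUMO of partner A at -1.4 eV at B3LYP-D3(BJ)/def2-SVP. The gap from the HOMO of partner B to the LUMO of partner A at B3LYP-D3(BJ)/def2-SVP, 6.1 eV, is larger than the gap from the HOMO of partner A to the LUMO of partner B at B3LYP-D3(BJ)/def2-SVP, 4.2 eV.

That leaves the height of the climb, and one line comes before any energy: the setting, unless another is named: electronic energy, ωB97M-V/def2-TZVP//B3LYP-D3(BJ)/def2-SVP, the gas phase, with a barrier measured from the separated molecules. The whole step carries a reaction energy of -11.4 kcal/mol at ωB97M-V/def2-TZVP//B3LYP-D3(BJ)/def2-SVP in the gas phase, in electronic energy, between the separate, relaxed molecules of the two sides.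

We can split the climb into its parts. Partner A needs 24.7 kcal/mol of electronic energy to distort partner A into its transition-state shape at B3LYP-D3(BJ)/def2-SVP in the gas phase. Partner B needs 16.3 kcal/mol of electronic energy to distort partner B into its transition-state shape at B3LYP-D3(BJ)/def2-SVP in the gas phase. The two then meet with an electronic interaction energy of -26.6 kcal/mol between the two distorted partners at the transition state at B3LYP-D3(BJ)/def2-SVP in the gas phase. The 24.7 kcal/mol of electronic energy to distort partner A, the 16.3 kcal/mol of electronic energy to distort partner B and the electronic interaction energy of -26.6 kcal/mol between them add up to the barrier of 14.4 kcal/mol in electronic energy above the separated molecules at B3LYP-D3(BJ)/def2-SVP in the gas phase.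

We finish with the barrier across the levels on the board. The barrier in electronic energy above the separated molecules in the gas phase, always with the saddle point and the minima on both sides as optimised at B3LYP-D3(BJ)/def2-SVP, comes to 14.4 kcal/mol at B3LYP-D3(BJ)/def2-SVP, 16.9 kcal/mol at M06-2X/6-311+G(d,p), 14.3 kcal/mol at M06-2X/6-31G(d), 15.5 kcal/mol at PBE0-D3(BJ)/def2-TZVP and 17.7 kcal/mol at ωB97M-V/def2-TZVP. The blind forecast of 24.0 kcal/mol for the barrier in electronic energy above the separated molecules at ωB97M-V/def2-TZVP//B3LYP-D3(BJ)/def2-SVP in the gas phase lies 6.3 kcal/mol over the calculated value.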